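Let us start where the forecaster started, with nothing but the drawn structures on the board. The forecaster thought at once of a sigmatropic shift of an allyl vinyl ether, passing through a cyclic transition state of boat shape. The forecaster reasoned that the ester oxygen on the vinyl terminus would act as a weak donor and should take something off the barrier. It reasoned that this donation would also let the breaking bond run somewhat ahead of the forming one. The forecaster argued that the methyl group at the other terminus would add some cost in the boat, and that its own weak donation would partly offset that cost. The boat itself was expected to carry an eclipsing penalty against the chair, so the forecaster expected a barrier several units above an ordinary chair value. For the geometry the forecaster pictured a long forming bond and a stretched breaking bond. With both partial bonds present and bond orders roughly exchanged, the forecaster concluded that the transition state would be central.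

Now we write the reactant itself, `CC(=O)O/[CH:9]=[CH:6]/[O:8][CH2:5]/[CH:4]=[CH:2]/C`, and next to it the product, `CC(=O)O[C@@H:9]([C@@H:2](C)[CH:4]=[CH2:5])[CH:6]=[O:8]`. We read the changes off the drawing. C9-C2 forms. O8-C5 breaks. C6-O8 rises to a double bond, which gives the aldehyde, and C5-C4 rises to a double bond, which gives the terminal vinyl group. C9-C6 drops to a single bond, and C4-C2 drops to a single bond. The six reacting atoms form a ring of six at the saddle point, in the boat shape.

How long are the two partial bonds there? For the new carbon-carbon bond the optimised saddle point has C9-C2 measuring 2.49 Å at the transition state, on its way to C9-C2 measuring 1.54 Å at the product end of the path. On that distance, the blind forecast of 2.25 Å for C9-C2 at the transition state is 0.24 Å shorter than the calculated value. We turn to the carbon-oxygen bond, which starts as O8-C5 measuring 1.43 Å at the reactant end of the path and in the calculation becomes O8-C5 measuring 2.04 Å at the transition state. The forecast of 1.95 Å for O8-C5 is 0.09 Å shorter than the calculated value and counts as a hit.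

Next we ask how far each bond has come, and for that we need a convention: charges are IAO charges and bond orders are Wiberg bond orders in the IAO basis, at B3LYP-D3(BJ)/def2-SVP. By that count, C9-C2 has made 25% of its change in bond order at the transition state, while O8-C5 has made 64% of its change in bond order. On average the two forming and breaking bonds stand at 44% of their change in bond order. As to where the saddle point lies along the path, the blind forecast that the transition state would be central holds: this is a central transition state.

What remains is the height of the climb. Before we write an energy on the board we fix our terms: energies are given in free energy (low modes after Grimme, 1 atm) at ωB97M-V/def2-TZVP//B3LYP-D3(BJ)/def2-SVP in the gas phase, unless something else is named, and a barrier is counted from the reactant at its lowest located minimum. The calculation gives a barrier of 32.1 kcal/mol in free energy (low modes after Grimme, 1 atm) above the reactant at its lowest located minimum at ωB97M-V/def2-TZVP//B3LYP-D3(BJ)/def2-SVP in the gas phase. For this height, the blind forecast of 31.0 kcal/mol for the barrier in free energy (low modes after Grimme, 1 atm) above the reactant at its lowest located minimum at ωB97M-V/def2-TZVP//B3LYP-D3(BJ)/def2-SVP in the gas phase lies 1.1 kcal/mol under the calculated value and counts as a hit.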